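Start with the moving part: a carbonyl carbon bonded to a nitrogen, and that nitrogen carries a hydrogen and an aromatic ring. In each the step is a rotation around the carbon-nitrogen bond in an N-aryl amide. Each molecule here holds that same link, with different neighbours around it. The neural network potential OrbMol v2 provided coordinates and energies. Keep your eye on the carbonyl oxygen as you read each drawing, and ask which group stands on its side of the bond.

First comes `c1c(cc(-c2cccc[c:4]2[NH:2][C:5](C)=[O:1])[n:3]c1)-c1cnn(c1-c1cc(C)cc(c1)O)CC#N`, compound P. C5 carries a methyl group and O1. N2 sits on C4 of a benzene ring, and the next carbon of that ring bears a pyridine ring with N3 beside the point of attachment. Further out, the pyridine ring holds a pyrazole ring, which carries a cyanomethyl group and a benzene ring with hydroxy and methyl groups. What happens around the link? C4 and H2 of compound P trade places: C4 is on the side of O1 in the starting form, H2 in the final form. And at the bond itself? C5-N2 of compound P reads 1.44 Å at the top of the barrier, against 1.37 Å in the starting form and 1.38 Å in the final form. What of the neighbouring ring? H2···N3 of compound P goes from 1.9 Å in the starting form to 1.9 Å at the top of the barrier and to 3.2 Å in the final form. A turn about N2-C4 of compound P comes with the motion.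

Next is `[c:12]1(cccc2CCN(c12)S(c1ccc(OC)cc1)(=O)=O)[NH:7][C:11](=[O:9])[c:8]1sccc1`, compound Q. C11 carries O9 and, through C8, a thiophene ring. N7 sits on C12 of a benzene ring fused to a second ring, and the nitrogen of that second ring carries a sulfonyl group with a methoxyphenyl ring on it. In the starting form C12 of compound Q stands on the side of O9, and in the final form H7 does. C11-N7 of compound Q moves from 1.38 Å through 1.44 Å at the top of the barrier to 1.37 Å. The group joined through C12-N7 of compound Q turns as well. C11-C8 of compound Q turns as well on the way.

The last is `[c:13]1(ccc(OC)cc1)[NH:15][C:19](=[O:14])/[C:18](=C/C(c1ccc(cc1)Cl)=O)[OH:16]`, compound R. N15 sits on C13 of a benzene ring with a methoxy group opposite. C19 carries O14 and joins C18, which holds the hydroxy oxygen O16 and a carbon-carbon double bond leading to a ketone with a chlorophenyl ring. In the starting form C13 of compound R stands on the side of O14, and in the final form H15 does. In the starting form C19-N15 of compound R is 1.35 Å, at the top of the barrier 1.43 Å, in the final form 1.36 Å. The distance H15···O16 of compound R reads 3.3 Å at the top of the barrier, against 2.1 Å in the starting form and 3.8 Å in the final form. The group joined through C13-N15 of compound R turns as well. A turn about C19-C18 of compound R comes with the motion. The potential approximates ωB97M-V in def2-TZVPD.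

How do the barriers rank? The measure is gas-phase electronic energy, from the first minimum. You begin by reading a 17.3 kcal/mol barrier for compound P. A single starting conformer stands behind each barrier. The second minimum of compound P sits 4.7 kcal/mol above the first. You then find a 10.9 kcal/mol barrier for compound Q. The end of compound Q lies 3.2 kcal/mol above the start. The last drawing asks for a climb of 22.9 kcal/mol to the saddle point for compound R. The second minimum of compound R sits 6.9 kcal/mol above the first. Each molecule has a single computed transition state here, and more may exist. Set the barriers in a line, and what do you get? From the lowest barrier to the highest the order is compound Q, compound P, compound R. Can you pin each gap on the rotating bond? These are different molecules, so a gap in barrier need not come from the axis alone.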